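`c1(c2c(sc1C#N)nc[n:2][c:7]2[N:9]1[CH2:5][CH2:6][N:8]([c:1]2c3c(s[n:10]2)cccc3)[CH2:4][CH2:3]1)-c1ccc(cc1)Cl`

Begin with the neighbours: the piperazine carries a fused thiophene and pyrimidine at N9 and a benzisothiazole at N8, and the thiophene also bears a nitrile and a chlorophenyl group.

`c1(c2c(sc1C#N)nc[n:2][c:7]2[N:9]1[CH2:5][CH2:6][N:8]([c:1]2c3c(s[n:10]2)cccc3)[CH2:4][CH2:3]1)-c1ccc(cc1)Cl`

Read the ring off the labels: C3-C4-N8-C6-C5-N9, closed by the bond from N9 back to C3. N9 is bonded to C7 of the pyrimidine, and C7 is bonded to N2. N8 is bonded to C1 of the benzisothiazole, and C1 is bonded to N10. The chlorophenyl group sits on the thiophene carbon just past the ring fusion from C7, in the same bay as N9. What happens here is a piperazine ring moving out of its chair. A chair stands at the start and a boat-like form at the end. Both geometries and energies were computed with OrbMol v2 (a neural network potential).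

The forecaster started from cyclohexane, reading the ring as a diamine version of it, with torsional strain in the passage out of the chair and a twist form lying some way above the chair. Swapping ring carbons for nitrogens looked like some relief, as bonds to nitrogen carry fewer eclipsing hydrogens. Both nitrogens seemed conjugated to electron-poor heteroaromatics, N9 into C7 and N8 into C1, which led the forecaster to picture them flattened, and flatter nitrogens suggested a barrier a little below that of cyclohexane and a less penalised twist form. The chlorophenyl group came next: it crowded N9, turned the piperazine out of the pyrimidine plane and weakened conjugation there, yet with that aryl ring standing roughly perpendicular the forecaster anticipated little net change. On the benzisothiazole side it saw ring hydrogens pressing against a hydrogen of the fused benzene, and it thought the twist form may relieve a bit of that. The flagpole contact between the substituents on N8 and N9 seemed avoidable, as the twist kept them pointing outward. It then committed to one figure for the barrier and another for the twist form above the chair.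

Now the calculation. Barriers start from the first minimum, as gas-phase electronic energy. The ring makes a climb of 8.9 kcal/mol to the saddle point. A single starting conformer stands behind the barrier. The guess for the barrier, 10.0 kcal/mol, was 1.1 kcal/mol too high. The end lies 1.9 kcal/mol above the start. For the end minus the start the guess stood at 5.0 kcal/mol, 3.1 kcal/mol too high. The boat-like form then faces 7.0 kcal/mol for the reverse step. Take the nitrogens in turn. At the saddle point the departure from flat about C7-N9 comes to about 25°. At the transition state the departure from flat about N8-C1 comes to about 5°. The potential approximates ωB97M-V in def2-TZVPD. Back on the drawing, the chlorophenyl group stays on its thiophene carbon and the benzisothiazole stays on N8 throughout the step. This is the first leg of a ring inversion; the way on to the other chair was not computed.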